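The reaction pairs a spiro diene with an aldehyde: `C1CC12[CH:7]=[CH:6][CH:1]=[CH:8]2.c1coc([CH:4]=[O:2])n1>>c1coc([C@H:4]2[C@H:7]3C4(CC4)[C@H:8]([CH:1]=[CH:6]3)[O:2]2)n1`. In the diene, C7 and C8 are both bonded to the spiro carbon, which belongs to a cyclopropane ring and to a ring of five atoms. On the other partner, the aldehyde carbon C4 carries an oxazole ring, attached at the ring carbon between oxygen and nitrogen, and O2 is the aldehyde oxygen. The step drawn here, read from left to right, is a hetero-Diels-Alder reaction of a diene with a heterodienophile.

Two bonds form, C7-C4 and C8-O2. As drawn, C4-O2 drops to a single bond, C7-C6 and C1-C8 drop to single bonds, and C6-C1 rises to a double bond. At the transition state the reacting atoms form a ring of six atoms, in the exo shape.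

The forecaster reasoned that an oxazole ring short of electrons would lower the empty orbital of the carbonyl group and bring the barrier down. It reasoned that a carbonyl pi bond would be harder to give up than an alkene pi bond. It expected the conjugation between the aldehyde group and the oxazole ring to be lost. The forecaster concluded that the step should run downhill, though less so than an all-carbon cycloaddition.

How high is the climb? Unless the sentence names something else, read every energy as electronic energy at ωB97M-V/def2-TZVP on geometries from B3LYP-D3(BJ)/def2-SVP in the gas phase and every barrier as measured from the separated molecules. The calculation finds a barrier of 19.5 kcal/mol at ωB97M-V/def2-TZVP//B3LYP-D3(BJ)/def2-SVP in the gas phase, in electronic energy, above the separated molecules. The blind forecast of 21.0 kcal/mol for the barrier in electronic energy above the separated molecules at ωB97M-V/def2-TZVP//B3LYP-D3(BJ)/def2-SVP in the gas phase lies 1.5 kcal/mol over the calculated value and counts as a hit.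

That figure is one of several for the same saddle point. Zero-point vibration comes in first, and the saddle point then stands at a barrier of 21.0 kcal/mol at ωB97M-V/def2-TZVP//B3LYP-D3(BJ)/def2-SVP in the gas phase, in electronic energy with zero-point energy, above the separated molecules. The enthalpy of activation is the difference in enthalpy between the saddle point and the separated molecules, the heat taken up on the climb at constant pressure. Next comes a barrier of 20.3 kcal/mol at ωB97M-V/def2-TZVP//B3LYP-D3(BJ)/def2-SVP in the gas phase, in enthalpy, above the separated molecules. The step to free energy leads to a barrier of 34.1 kcal/mol at ωB97M-V/def2-TZVP//B3LYP-D3(BJ)/def2-SVP in the gas phase, in free energy (harmonic, 1 atm), above the separated molecules. A new treatment of the low modes gives a barrier of 34.6 kcal/mol at ωB97M-V/def2-TZVP//B3LYP-D3(BJ)/def2-SVP in the gas phase, in free energy (low modes after Grimme, 1 atm), above the separated molecules. A change of standard state leads to a barrier of 32.2 kcal/mol at ωB97M-V/def2-TZVP//B3LYP-D3(BJ)/def2-SVP in the gas phase, in free energy (harmonic, 1 M), above the separated molecules. The low-mode treatment at that standard state gives a barrier of 32.7 kcal/mol at ωB97M-V/def2-TZVP//B3LYP-D3(BJ)/def2-SVP in the gas phase, in free energy (low modes after Grimme, 1 M), above the separated molecules.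

The geometries can also stay fixed while the method of the single-point energy changes. With the saddle point and the minima on both sides kept as optimised at B3LYP-D3(BJ)/def2-SVP, the barrier in electronic energy above the separated molecules in the gas phase comes to 17.5 kcal/mol at B3LYP-D3(BJ)/def2-SVP, 21.8 kcal/mol at B3LYP-D3(BJ)/def2-TZVP, 17.2 kcal/mol at PBE0-D3(BJ)/def2-TZVP, 18.7 kcal/mol at ωB97X-D/def2-SVP and 19.5 kcal/mol at ωB97M-V/def2-TZVP. Taken one at a time, set against B3LYP-D3(BJ)/def2-SVP, B3LYP-D3(BJ)/def2-TZVP//B3LYP-D3(BJ)/def2-SVP raises the barrier, counted from the separated molecules, by 4.3 kcal/mol; both barriers are in electronic energy in the gas phase. In the same comparison, set against B3LYP-D3(BJ)/def2-SVP, PBE0-D3(BJ)/def2-TZVP//B3LYP-D3(BJ)/def2-SVP moves the barrier, counted from the separated molecules, by 0.3 kcal/mol: the two values count as about the same; both barriers are in electronic energy in the gas phase. Finally, set against B3LYP-D3(BJ)/def2-SVP, ωB97X-D/def2-SVP//B3LYP-D3(BJ)/def2-SVP raises the barrier, counted from the separated molecules, by 1.2 kcal/mol; both barriers are in electronic energy in the gas phase.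

The step leads on to the oxabicyclic product. It closes with a -9.4 kcal/mol reaction energy at ωB97M-V/def2-TZVP//B3LYP-D3(BJ)/def2-SVP in the gas phase, in electronic energy, between the separate, relaxed molecules of the two sides. The blind forecast of -14.0 kcal/mol for the reaction energy in electronic energy between the separate, relaxed molecules of the two sides at ωB97M-V/def2-TZVP//B3LYP-D3(BJ)/def2-SVP in the gas phase lies 4.6 kcal/mol under the calculated value. The path shows a -4.4 kcal/mol reaction energy at ωB97M-V/def2-TZVP//B3LYP-D3(BJ)/def2-SVP in the gas phase, in electronic energy, between the minima at the two ends of the path. The path also carries a 1.8 kcal/mol reaction energy at B3LYP-D3(BJ)/def2-SVP in the gas phase, in electronic energy, between the minima at the two ends of the path.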